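`[H]/N=[C:3](/N)[CH2:4][N:2]=[C:1]=O`

You want the bonds C4-C1, C3-N2, C4-C3 and N2-C1 in view as you read this reaction: `[H]/N=[C:3](/N)[CH2:4][N:2]=[C:1]=O>>[H]/N=[C:3](/N)[N:2]1[C:1](=O)[CH2:4]1`. This step is classed by the bonds that change in it: a carbon-carbon bond forms, a carbon-nitrogen bond forms, a carbon-carbon bond breaks and a carbon-nitrogen double bond becomes a single bond; the other members are steps that start from one molecule, taken from a public data set and computed anew, that share this pattern. The class takes in which changing bonds share an atom and leaves out all else in a structure; in size the members go up to 10 non-hydrogen atoms. What is the reactant? It is a single open-chain molecule, `[H]/N=[C:3](/N)[CH2:4][N:2]=[C:1]=O`, with an isocyanate group at one end: C1 stands between N2 and an oxygen atom, with a double bond to each. N2 is bonded to C4, a methylene carbon with two hydrogens. C4 is bonded in turn to C3, the central carbon of an amidine group. And what does C3 carry? It carries a doubly bonded nitrogen with one hydrogen on it, and an amino group. Neither structure carries a formal charge. Which changes do you have to account for? C4-C3 breaks, and C3-N2 forms, which moves the amidine carbon from C4 onto N2. C4-C1 forms, and N2-C1 drops to a single bond. At the saddle point the reacting atoms form a ring of four atoms. What is new in the product, `[H]/N=[C:3](/N)[N:2]1[CH2:4][C:1]1=O`? It has a three-membered ring of N2, C1 and C4, in which C1 bears the doubly bonded oxygen and N2 bears the amidine group. Electronic energies in the gas phase, barriers from the minimum at the reactant end of the path; both levels on geometries from B3LYP-D3(BJ)/def2-SVP. From M06-2X/def2-TZVP to ωB97M-V/def2-TZVP this step's barrier goes from 96.9 kcal/mol to 96.3 kcal/mol: by -0.6 kcal/mol. Of its class 101 steps are computed alike: for them that move has a median of +0.7 kcal/mol, and eight of ten lie between -1.2 kcal/mol and +2.2 kcal/mol: this step lies inside that span. The class moves by +0.7 kcal/mol in the median, by less than its allowance; on a single step the median may help or not; what carries over to a next step computed alike is the barrier at M06-2X/def2-TZVP plus the class's median, with an allowance of 1.9 kcal/mol, as an estimate of the barrier at ωB97M-V/def2-TZVP: of the steps counted, eight of ten or more bear that out. This step's own barriers, 96.9 kcal/mol at M06-2X/def2-TZVP and 96.3 kcal/mol at ωB97M-V/def2-TZVP, differ by 0.6 kcal/mol; with the median added the sum reads 97.6 kcal/mol and misses by 1.3 kcal/mol: within the allowance; for this one step adding the median widens the miss. The 101 steps counted include this step.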